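`O=[C:9]1[O:7][CH2:8][CH:5]=[CH:4][C@@H:3]1Cc1ccccc1>>O=[C:9]=[O:7].c1ccc(C/[CH:3]=[CH:4]/[CH:5]=[CH2:8])cc1`

`C[Si](C)(C)C[C@H:3]1[CH:4]=[CH:5][CH2:8][O:7][C:9]1=O>>C[Si](C)(C)C/[CH:3]=[CH:4]/[CH:5]=[CH2:8].O=[C:9]=[O:7]`

As drawn, from left to right, either reaction is a retro-hetero-Diels-Alder loss of carbon dioxide from a 3,6-dihydro-2-pyranone to a diene.

The single change between the two structures is the group on C3: a benzyl group in the benzyl member, a (trimethylsilyl)methyl group in the (trimethylsilyl)methyl member. Each group is joined to C3 through a methylene carbon; that carbon bears a phenyl ring in the benzyl member and a silicon atom with three methyl groups in the (trimethylsilyl)methyl member. Each reactant is a six-membered ring, read round as C3, C4, C5, C8, O7 and C9. C9 is a carbonyl carbon, bonded to the ring oxygen O7 and to an oxygen outside the ring, and C4 and C5 share the ring's double bond. Two bonds break in both reactions, C3-C9 and C8-O7, and no bond forms between atoms that were apart. The ring opens into two fragments. C3-C4 rises to a double bond, C5-C8 rises to a double bond, C4-C5 drops to a single bond, and O7-C9 rises to a double bond. C3 is one of the reacting atoms, so the changed group sits directly on an atom that loses a bond. The products are carbon dioxide, made of C9 and its two oxygens, and an open-chain diene running from C3 to C8, with the group still on its end carbon C3.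

Which barrier is the lower is said only for gaps over 1.0 kcal/mol; the barriers are given in electronic energy, in the gas phase; both levels use one set of geometries, optimised at B3LYP-D3(BJ)/def2-SVP; for either member a barrier is the height above the reactant at its lowest located minimum.

The barriers at B3LYP-D3(BJ)/def2-SVP are 39.0 kcal/mol for the benzyl member and 38.6 kcal/mol for the (trimethylsilyl)methyl member: 0.4 kcal/mol apart, and so too close to call.

At ωB97M-V/def2-TZVP one finds a barrier of 44.4 kcal/mol for the benzyl member and of 43.3 kcal/mol for the (trimethylsilyl)methyl member, a gap of 1.1 kcal/mol with the (trimethylsilyl)methyl member as the lower.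

The change from B3LYP-D3(BJ)/def2-SVP to ωB97M-V/def2-TZVP moves the benzyl member's barrier by +5.4 kcal/mol and the (trimethylsilyl)methyl member's by +4.7 kcal/mol: the gap (the (trimethylsilyl)methyl member's barrier less the benzyl member's) goes from -0.4 kcal/mol to -1.1 kcal/mol and so moves by 0.7 kcal/mol.

Across 387 counted pairs of 306 reactions in this class, a barrier's move has a median size of 5.7 kcal/mol, a gap's move one of 0.6 kcal/mol, and eight of ten gaps move by no more than 1.3 kcal/mol; 267 of the pairs have a gap that is called at B3LYP-D3(BJ)/def2-SVP: at ωB97M-V/def2-TZVP the order is kept in 226 of these, turned round in none and too close to call in 41; this pair is one of those counted.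

Where a further pair of the class comes in, the gap at ωB97M-V/def2-TZVP is estimated as the gap at B3LYP-D3(BJ)/def2-SVP, plus or minus 1.3 kcal/mol in eight cases of ten; a barrier by itself moves by 5.7 kcal/mol in the median, at least twice as far as a gap (0.6 kcal/mol); none of these numbers says how accurate either level is.

Here the gap moves by 0.7 kcal/mol, which is within the allowance of 1.3 kcal/mol; the order of the two is too close to call at B3LYP-D3(BJ)/def2-SVP and called at ωB97M-V/def2-TZVP, with the (trimethylsilyl)methyl member the lower.

How often such an estimate holds was counted on some computed cases of the class; for further cases it may hold less often.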